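A: Here is the step as drawn: `CC(C)(C)Oc1ccc[c:5](-[c:6]2[n:2][o:3][c:8](=O)[o:1]2)c1>>CC(C)(C)Oc1ccc[c:5]([N:2]=[C:6]=[O:1])c1.O=[C:8]=[O:3]`. The aryl carbon C5 is bonded to C6, and C6 sits in a five-membered ring with N2, O3, C8 and O1. C8 carries a carbonyl oxygen, and a tert-butoxy group stands meta to C5 on the benzene ring.

B: Which bonds change?

A: C5-N2 forms, while C5-C6, N2-O3 and C8-O1 break. As drawn, from left to right, this step is a loss of carbon dioxide from a dioxazolone to an isocyanate (the Lossen type).

B: What would one expect from the structures alone?

A: The forecaster reasoned that the aryl ring should help by easing the electron deficiency at N2. It expected the tert-butoxy group to change little. The forecaster thought that C8-O1 cleavage would be cheap once the nitrogen-oxygen bond was weakened. It judged that the weak linkage and the migrating aryl group should keep the barrier down.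

B: And the reaction energy?

A: The forecaster reasoned that a ring with a weak nitrogen-oxygen bond would give way to two very stable products. It expected a downhill step and a large gain in bond strength.

B: Now the calculation. How high is the barrier?

A: Unless something else is named, an energy here is an electronic energy at ωB97M-V/def2-TZVP on geometries from B3LYP-D3(BJ)/def2-SVP in the gas phase, and a barrier is counted from the reactant at its lowest located minimum. The calculation finds a 44.9 kcal/mol barrier in electronic energy above the reactant at its lowest located minimum at ωB97M-V/def2-TZVP//B3LYP-D3(BJ)/def2-SVP in the gas phase. The blind forecast of 33.0 kcal/mol for the barrier in electronic energy above the reactant at its lowest located minimum at ωB97M-V/def2-TZVP//B3LYP-D3(BJ)/def2-SVP in the gas phase lies 11.9 kcal/mol under the calculated value.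

B: That is the bare electronic energy. What do the other kinds give?

A: Next in line stands a 41.6 kcal/mol barrier in electronic energy with zero-point energy above the reactant at its lowest located minimum at ωB97M-V/def2-TZVP//B3LYP-D3(BJ)/def2-SVP in the gas phase. Then comes a 42.4 kcal/mol barrier in enthalpy above the reactant at its lowest located minimum at ωB97M-V/def2-TZVP//B3LYP-D3(BJ)/def2-SVP in the gas phase.

B: And free energy?

A: The saddle point has a 40.4 kcal/mol barrier in free energy (harmonic, 1 atm) above the reactant at its lowest located minimum at ωB97M-V/def2-TZVP//B3LYP-D3(BJ)/def2-SVP in the gas phase. Another treatment reaches a 40.8 kcal/mol barrier in free energy (low modes after Grimme, 1 atm) above the reactant at its lowest located minimum at ωB97M-V/def2-TZVP//B3LYP-D3(BJ)/def2-SVP in the gas phase.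

B: What is the standard state of a free energy?

A: For a dissolved species it is the reference concentration to which its free energy is referred, fixed by convention. The two counterparts are a 40.4 kcal/mol barrier in free energy (harmonic, 1 M) above the reactant at its lowest located minimum at ωB97M-V/def2-TZVP//B3LYP-D3(BJ)/def2-SVP in the gas phase and a 40.8 kcal/mol barrier in free energy (low modes after Grimme, 1 M) above the reactant at its lowest located minimum at ωB97M-V/def2-TZVP//B3LYP-D3(BJ)/def2-SVP in the gas phase.

B: What do other levels give on the same geometries?

A: On the geometries optimised at B3LYP-D3(BJ)/def2-SVP, the saddle point's and those of the minima on both sides, the barrier in electronic energy above the reactant at its lowest located minimum in the gas phase comes to 41.9 kcal/mol at B3LYP-D3(BJ)/def2-SVP, 40.9 kcal/mol at B3LYP-D3(BJ)/6-31G(d), 52.4 kcal/mol at M06-2X/6-31G(d), 45.8 kcal/mol at ωB97X-D/def2-TZVP and 44.9 kcal/mol at ωB97M-V/def2-TZVP.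

B: And measured against the level of the geometries?

A: Going from B3LYP-D3(BJ)/def2-SVP to M06-2X/6-31G(d)//B3LYP-D3(BJ)/def2-SVP, in electronic energy in the gas phase, raises the barrier, counted from the reactant at its lowest located minimum, by 10.5 kcal/mol. Going from B3LYP-D3(BJ)/def2-SVP to ωB97X-D/def2-TZVP//B3LYP-D3(BJ)/def2-SVP, in electronic energy in the gas phase, raises the barrier, counted from the reactant at its lowest located minimum, by 3.9 kcal/mol.

B: Where does the step lead?

A: The step has a reaction energy of -41.2 kcal/mol in electronic energy between the minima at the two ends of the path at ωB97M-V/def2-TZVP//B3LYP-D3(BJ)/def2-SVP in the gas phase. The optimisation level yields a reaction energy of -46.3 kcal/mol in electronic energy between the minima at the two ends of the path at B3LYP-D3(BJ)/def2-SVP in the gas phase. The calculation also holds a reaction energy of -38.6 kcal/mol in electronic energy between the separate, relaxed molecules of the two sides at ωB97M-V/def2-TZVP//B3LYP-D3(BJ)/def2-SVP in the gas phase. The blind forecast of -55.0 kcal/mol for the reaction energy in electronic energy between the separate, relaxed molecules of the two sides at ωB97M-V/def2-TZVP//B3LYP-D3(BJ)/def2-SVP in the gas phase lies 16.4 kcal/mol under the calculated value.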